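`FC(F)[C@@:1]12O[C@@H:8]([CH:2]=[CH:5]1)[C:9](C(F)(F)F)=[C:7]2C(F)(F)F>>FC(F)[c:1]1o[cH:8][c:9](C(F)(F)F)[c:7]1C(F)(F)F.[CH:5]#[CH:2]`

`COC(=O)C[C@:1]12O[C@H:8]([CH:2]=[CH:5]1)[C:9](C(F)(F)F)=[C:7]2C(F)(F)F>>COC(=O)C[c:1]1o[cH:8][c:9](C(F)(F)F)[c:7]1C(F)(F)F.[CH:5]#[CH:2]`

The two reactions drawn here belong to one class: read from left to right, each is a retro-Diels-Alder loss of an alkyne from a 7-oxanorbornadiene to a furan.

Both the difluoromethyl member and the (methoxycarbonyl)methyl member share one core. Each reactant is a bicyclic ether, a six-membered carbon ring spanned by a one-atom oxygen bridge. The bridge oxygen joins the two bridgehead carbons, C1 and C8. One carbon path runs from C1 through C5 and C2 to C8, with a double bond between C2 and C5, and each of these two atoms bears one hydrogen. The other path runs from C1 through C7 and C9 to C8, with a double bond between C7 and C9, and each of these two atoms bears a trifluoromethyl group. C8 bears a hydrogen. In the reaction C1-C5 and C8-C2 break, and no bond forms between atoms that were apart. C2 and C5 leave as ethyne, in which C2-C5 is a triple bond. C1, C7, C9, C8 and the oxygen make up the furan ring, where C1-C7 and C9-C8 are drawn as double bonds and C7-C9 drops to a single bond. The one change between the members is the group on C1: in the difluoromethyl member, a carbon bearing two fluorines and a hydrogen; in the (methoxycarbonyl)methyl member, a methylene joined to a methyl ester. This group sits directly on C1, an end of the breaking bond C1-C5, and stays attached to C1 in the furan. The products of each reaction are ethyne and a furan bearing two trifluoromethyl groups and the group of that member.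

The kind of energy and the medium stay the same throughout: electronic energy, in the gas phase; the two barriers have one kind of zero: the reactant at its lowest located minimum; one set of geometries, from B3LYP-D3(BJ)/def2-SVP, serves both levels; two barriers that lie 1.0 kcal/mol or less apart count as too close to call.

At M06-2X/def2-TZVP the barrier is 38.5 kcal/mol for the difluoromethyl member and 37.3 kcal/mol for the (methoxycarbonyl)methyl member; between the two lies a gap of 1.2 kcal/mol, the (methoxycarbonyl)methyl member being the lower.

At ωB97M-V/def2-TZVP the calculation gives 42.2 kcal/mol for the difluoromethyl member and 40.9 kcal/mol for the (methoxycarbonyl)methyl member; the gap is 1.3 kcal/mol, and the lower barrier is the (methoxycarbonyl)methyl member's.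

The barriers move by +3.7 kcal/mol for the difluoromethyl member and by +3.6 kcal/mol for the (methoxycarbonyl)methyl member between M06-2X/def2-TZVP and ωB97M-V/def2-TZVP; taken as the (methoxycarbonyl)methyl member's barrier less the difluoromethyl member's, the gap is -1.2 kcal/mol at M06-2X/def2-TZVP and -1.3 kcal/mol at ωB97M-V/def2-TZVP, a move of 0.1 kcal/mol.

With 202 pairs of 157 reactions of this class counted, 3.9 kcal/mol is the median size of a barrier's move and 0.2 kcal/mol that of a gap's; eight of ten gaps move by 0.4 kcal/mol or less; where the gap is called at M06-2X/def2-TZVP, in 83 pairs, the order holds at ωB97M-V/def2-TZVP in 77, turns in none and is too close to call in 6; this pair is among those counted.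

As for a further pair of this class, carry the gap over from M06-2X/def2-TZVP to ωB97M-V/def2-TZVP unchanged and allow 0.4 kcal/mol, which covers eight cases of ten; the barriers themselves move at least twice as far: 3.9 kcal/mol in the median against 0.2 kcal/mol; what is counted is how the change of level carries through a pair, not the error of either level.

For this pair the gap's move is 0.1 kcal/mol: within the 0.4 kcal/mol of eight in ten; and the order stands: the lower barrier is the (methoxycarbonyl)methyl member's at M06-2X/def2-TZVP and at ωB97M-V/def2-TZVP.

How often such an estimate holds was counted on some computed cases of the class; for further cases it may hold less often.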